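`O=[N+]([O-])c1ccc([C:1]2=[CH:8][CH2:4][S:6](=O)(=O)[CH2:10][CH:9]=[CH:2]2)cc1`

C4-S6 and C10-S6 are the two bonds to track in `O=[N+]([O-])c1ccc([C:1]2=[CH:8][CH2:4][S:6](=O)(=O)[CH2:10][CH:9]=[CH:2]2)cc1>>O=[N+]([O-])c1ccc(/[C:1]([CH:8]=[CH2:4])=[CH:2]/[CH:9]=[CH2:10])cc1.O=[S:6]=O`. The step drawn here, read from left to right, is a cheletropic loss of sulfur dioxide from a 2,7-dihydrothiepine 1,1-dioxide to a hexa-1,3,5-triene whose middle double bond is cis along the chain.

Both of those bonds break, and no pair of atoms that is apart on the left is newly joined by a bond on the right. The left side is one molecule: a seven-membered ring with a single sulfur atom in it and two double bonds. Going round from S6, the ring runs through C4, C8, C1, C2, C9 and C10, then back to S6. One ring double bond joins C8 and C1; the other joins C2 and C9. S6 carries two oxygens, each drawn with a double bond. Its carbon neighbours, C4 and C10, are both methylene groups with two hydrogens each. C1 has no hydrogen and carries a phenyl ring with a nitro group in the para position, while C8, C2 and C9 carry one hydrogen each.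

The right side is two molecules. One is sulfur dioxide, made up of S6 and its two oxygens. The other is an open chain of six carbons, in the order C4, C8, C1, C2, C9, C10, with C4 and C10 as its methylene ends. C4-C8 rises to a double bond, and C9-C10 rises to a double bond. C1-C2 also rises to a double bond. C8-C1 drops to a single bond, and C2-C9 drops to a single bond.

By reaction energy is meant the difference between the separate, relaxed molecules of the two sides; the two levels differ in how the energy is computed, not in the structures: the geometries are those of B3LYP-D3(BJ)/def2-SVP; the energies are electronic, in the gas phase. At B3LYP-D3(BJ)/def2-SVP this step's reaction energy is 12.8 kcal/mol; at ωB97M-V/def2-TZVP it is 20.8 kcal/mol; the shift is +8.0 kcal/mol. Among the 137 steps counted for this class, the shift has its median at +7.2 kcal/mol; +5.3 kcal/mol to +8.6 kcal/mol holds eight of ten; this step is among those counted and lies inside that span. For a further step in this class, add 7.2 kcal/mol to its reaction energy at B3LYP-D3(BJ)/def2-SVP to estimate the one at ωB97M-V/def2-TZVP, with a margin of 1.9 kcal/mol, that span's farthest reach from its median; what the margin covers is the shift's spread among the counted steps, not the error of either level. For this step the rule yields 12.8 kcal/mol plus 7.2 kcal/mol, that is 20.0 kcal/mol, where ωB97M-V/def2-TZVP gives 20.8 kcal/mol, a gap of 0.8 kcal/mol, inside the margin; without the median shift the two values lie 8.0 kcal/mol apart.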